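`C[Si](C)(C)[C:4]1=[CH:9][C@H:1](C)[C:3](=O)[O:5][CH2:2]1`

Let us start with the groups around the ring. A trimethylsilyl group sits on C4, and a methyl group and a hydrogen sit on C1. Between those two carbons stands C9, which carries one hydrogen. C3 is the carbonyl carbon of a ring ester, O5 is the ring oxygen bonded to it, and C2 is a methylene group that links O5 back to C4. Walk round the ring and you pass C4, C9, C1, C3, O5 and C2, six atoms in all, with one carbon-carbon double bond, C9-C4.

Here is the reaction as drawn: `C[Si](C)(C)[C:4]1=[CH:9][C@H:1](C)[C:3](=O)[O:5][CH2:2]1>>C[Si](C)(C)[C:4](/[CH:9]=[CH:1]\C)=[CH2:2].O=[C:3]=[O:5]`.

What leaves? Carbon dioxide, `O=[C:3]=[O:5]`, built from C3, O5 and the carbonyl oxygen. What stays? The diene `[CH2:2]=[C:4](/[CH:9]=[CH:1]\C)[Si](C)(C)C`, an open chain of C2, C4, C9 and C1, with the trimethylsilyl group still on C4 and the methyl group still on C1. So one molecule goes in and two come out, and nothing is added from outside.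

Which bonds have to break? Two bonds break, C1-C3 and C2-O5. One of them ties C3 to C1, and the other ties O5 to C2. And what becomes of the bonds that remain? C9-C4 drops to a single bond. C1-C9 rises to a double bond, and so does C4-C2. O5-C3 rises to a double bond as well, and the carbonyl oxygen stays doubly bonded to C3. Every pair of atoms on this list is already bonded in the reactant, so no connection appears between atoms that were apart. C1 is a stereocentre in the reactant and a double-bond carbon in the diene. Neither side of the arrow carries a formal charge.

No structure was relaxed in a solvent: each number there rests on single points at the gas-phase geometries and is set against the gas phase; energies are electronic, at B3LYP-D3(BJ)/def2-SVP, the barrier counted from the minimum at the reactant end of the path; 0.5 kcal/mol or less counts as about the same.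

For this extrusion of carbon dioxide the calculation finds a barrier of 45.1 kcal/mol in the gas phase.

With the conductor-like model, acetonitrile lowers the barrier by 1.7 kcal/mol; toluene lowers it by 0.8 kcal/mol.

With SMD, acetonitrile lowers the barrier by 1.1 kcal/mol; toluene lowers it by 0.3 kcal/mol: the second counts as about the same as in the gas phase.

The two continuum models part most for acetonitrile: SMD gives a barrier 0.6 kcal/mol higher than the conductor-like model.

By charge is meant the IAO charge.

The labelled atoms are the ring atoms C1, C2, C3, C4, C9 and O5 as drawn: C1-C3 breaks, C2-O5 breaks, C1-C9 rises to a double bond, C4-C2 rises to a double bond, O5-C3 rises to a double bond, and C9-C4 drops to a single bond.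

The labelled atoms bear about as much charge, whatever its sign, at the transition state as at the reactant end of the path.

Of every 100 steps computed alike whose labelled atoms bear about as much charge, signs aside, at the transition state, acetonitrile in the conductor-like model lowers the barrier in 48, leaves it about the same in 35 and raises it in 17: this step is one of the 48 with the lower barrier; in SMD acetonitrile lowers this step's barrier.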